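`C1CC1[N+:7](=[CH2:1])[O-:9].c1coc([C:4]#[N:5])n1`

The bonds to be made are C1-N5 and O9-C4, in the reaction `C1CC1[N+:7](=[CH2:1])[O-:9].c1coc([C:4]#[N:5])n1>>c1coc([C:4]2=[N:5][CH2:1][N:7](C3CC3)[O:9]2)n1`. The step drawn here, read from left to right, is a 1,3-dipolar cycloaddition of a nitrone to a nitrile. The nitrone `[CH2:1]=[N+:7]([O-:9])C1CC1` carries a methylene carbon, C1, joined by a double bond to N7; N7 bears a formal positive charge, a cyclopropyl group and O9, which bears a formal negative charge. The nitrile `[N:5]#[C:4]c1ncco1` has C4 triply bonded to N5, and C4 is attached to an oxazole ring at the ring carbon between the ring oxygen and the ring nitrogen. No bond is drawn as broken. The new bond C1-N5 joins the methylene carbon to the nitrile nitrogen, and the new bond O9-C4 joins the nitrone oxygen to the nitrile carbon. C1-N7 drops to a single bond, and N5-C4 drops to a double bond. The product `c1coc([C:4]2=[N:5][CH2:1][N:7](C3CC3)[O:9]2)n1` holds a new five-membered ring of C4, N5, C1, N7 and O9, in which C1 is a methylene group between N5 and N7, the formal charges on N7 and O9 are gone, and C4 bears O9, N5 and the oxazole ring. B3LYP-D3(BJ)/def2-SVP, gas phase, for energies, geometries and harmonic frequencies alike; in this class two molecules meet at the saddle point, and both barriers count from the separated molecules. At absolute zero the vibrations still hold energy, the zero-point energy; its change up to the saddle point corrects the electronic barrier. This step's barrier is 9.5 kcal/mol in electronic energy and 10.8 kcal/mol with zero-point energy: a correction of +1.3 kcal/mol. 55 steps counted for the class: a median correction of +1.5 kcal/mol, four in five between +1.1 kcal/mol and +1.7 kcal/mol; this step's correction lies inside that range. With 1.5 kcal/mol added, the electronic barrier met the barrier with zero-point energy within 0.4 kcal/mol in at least four of five counted steps; the same serves for a further step of the class. The rule's answer for this step is 11.0 kcal/mol, the calculated barrier 10.8 kcal/mol; they part by 0.2 kcal/mol: inside the margin.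

How often such an estimate holds was counted on some computed cases of the class; for further cases it may hold less often.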